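Student: Here is the reaction, `C/[N+:2]([CH2-:6])=[CH:1]/C#N.FC(F)(F)[CH:9]=[CH2:7]>>C[N:2]1[CH2:6][C@@H:9](C(F)(F)F)[CH2:7][C@@H:1]1C#N`: which bonds have to be made and broken, and how high is the barrier?

Tutor: Let us take the bonds by their labels. C1-C7 and C6-C9 are the two that have to be made, C1-N2 and C7-C9 drop to single bonds, and nothing breaks outright: every atom on the left stands on the right. Now look at where those labels sit. One molecule holds a chain of three atoms, C1, N2 and C6. N2 carries the formal positive charge and also a methyl group. C6 is a methylene end with the formal negative charge. C1 holds one hydrogen and the cyano group, and it is joined to N2 by a double bond as drawn. The other molecule is a two-carbon alkene: C7 is its methylene end, and C9 holds one hydrogen and the trifluoromethyl group.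

Now pair the ends. C7 goes to C1, and C9 goes to C6. C1-C7 and C6-C9 form in the same step. The drawn product holds a five-membered ring of one nitrogen and four carbons. Walk round it from N2: C6, C9, C7, C1, and back to N2. C7 therefore stands between the two substituted carbons, with C1 and its cyano group on one side and C9 and its trifluoromethyl group on the other. N2 keeps its methyl group, and the product as drawn bears no formal charges. C1 and C9 are both stereocentres as drawn, each with one hydrogen. The transition state of this step has the endo shape.

That leaves the height of the barrier. Energies are electronic, at B3LYP-D3(BJ)/def2-SVP; the barrier is counted from the complex of the two partners; each number in a solvent rests on single points at the gas-phase geometries and is set against the gas phase; 0.5 kcal/mol or less counts as about the same. The calculation finds a barrier of 4.0 kcal/mol in the gas phase for this step. With the conductor-like model, acetonitrile raises the barrier by 0.3 kcal/mol; toluene raises it by 0.1 kcal/mol: both count as about the same as in the gas phase. With SMD, acetonitrile raises the barrier by 0.4 kcal/mol; toluene raises it by 0.2 kcal/mol: both count as about the same as in the gas phase. Which of the two continuum models is used, the conductor-like one or SMD, moves the barrier by no more than 0.5 kcal/mol for either solvent. By charge is meant the IAO charge. The labelled atoms are C1, N2 and C6 of the three-atom chain and C7 and C9 of the alkene, and at them C1-C7 and C6-C9 form and C1-N2 and C7-C9 drop to single bonds. Signs aside, the labelled atoms bear 0.12 e less charge at the transition state than at the reactant end of the path. Take 100 steps computed alike whose labelled atoms bear over 0.10 e less charge, signs aside, at the transition state: acetonitrile in the conductor-like model lowers the barrier in 31 of them, leaves it about the same in 36 and raises it in 33; this step is among the 36 with about the same barrier; in SMD acetonitrile leaves this step's barrier about the same.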